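`Cl[C:8]#[N+:9][O-:2].CN(C)[C:3]#[C:1]C`

Notes to self, starting from what sits on the reacting atoms. C8 carries a chlorine and is triply bonded to N9, and N9 bears O2, with the formal plus on N9 and the formal minus on O2. On the other partner, C3 carries the dimethylamino group, C1 carries a methyl, and C1 and C3 share the triple bond. The step as drawn: `Cl[C:8]#[N+:9][O-:2].CN(C)[C:3]#[C:1]C>>CN(C)[c:3]1[o:2][n:9][c:8](Cl)[c:1]1C`. As drawn, from left to right, this step is a 1,3-dipolar cycloaddition of a nitrile oxide to an alkyne. Two new bonds form, C8-C1 and O2-C3, and they close a five-membered ring of C3, O2, N9, C8 and C1. The two triple bonds, C8-N9 and C1-C3, become ring bonds of the product. The chlorine, the methyl and the dimethylamino group stay where they were.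

The forecaster reasoned that the alkyne with its amino group would be electron-rich and the chlorinated nitrile oxide electron-poor. The frontier gap between them should be small, so the barrier should be low. The remaining cost was expected to come from bending the linear dipole and distorting the alkyne toward the ring geometry. For the whole step, the forecaster expected a very exothermic result. It reasoned that one pi bond of the alkyne and one of the nitrile oxide would become two new sigma bonds, and it expected the isoxazole ring to add its own stabilization. The forecaster assumed that conjugation of the amino group lost from the triple bond would be regained in the ring.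

Time for an energy. Unless something else is named, barriers are counted from the complex of the two partners and given in electronic energy, in the gas phase, at ωB97M-V/def2-TZVP//B3LYP-D3(BJ)/def2-SVP. The calculation puts the saddle point at a barrier that comes to 12.1 kcal/mol above the complex of the two partners, in electronic energy at ωB97M-V/def2-TZVP//B3LYP-D3(BJ)/def2-SVP in the gas phase. The blind forecast of 9.0 kcal/mol for the barrier in electronic energy above the complex of the two partners at ωB97M-V/def2-TZVP//B3LYP-D3(BJ)/def2-SVP in the gas phase came out 3.1 kcal/mol too low.

Now the kinds of energy, starting from that bare electronic one. Zero-point energy is the vibrational energy that a structure keeps even in its lowest vibrational state. With that term the saddle point stands at a barrier that comes to 12.2 kcal/mol above the complex of the two partners, in electronic energy with zero-point energy at ωB97M-V/def2-TZVP//B3LYP-D3(BJ)/def2-SVP in the gas phase. The barrier, counted from the complex of the two partners, moves by 0.1 kcal/mol when electronic energy with zero-point energy takes the place of electronic energy at B3LYP-D3(BJ)/def2-SVP in the gas phase: the two values count as about the same. Enthalpy comes next, with a barrier that comes to 10.9 kcal/mol above the complex of the two partners, in enthalpy at ωB97M-V/def2-TZVP//B3LYP-D3(BJ)/def2-SVP in the gas phase. The barrier, counted from the complex of the two partners, falls by 1.2 kcal/mol when enthalpy takes the place of electronic energy at B3LYP-D3(BJ)/def2-SVP in the gas phase. Free energy in the plain harmonic treatment brings a barrier that comes to 15.4 kcal/mol above the complex of the two partners, in free energy (harmonic, 1 atm) at ωB97M-V/def2-TZVP//B3LYP-D3(BJ)/def2-SVP in the gas phase. The barrier, counted from the complex of the two partners, rises by 3.3 kcal/mol when free energy (harmonic, 1 atm) takes the place of electronic energy at B3LYP-D3(BJ)/def2-SVP in the gas phase. The treatment of the low modes then brings a barrier that comes to 14.1 kcal/mol above the complex of the two partners, in free energy (low modes after Grimme, 1 atm) at ωB97M-V/def2-TZVP//B3LYP-D3(BJ)/def2-SVP in the gas phase. The barrier, counted from the complex of the two partners, rises by 2.0 kcal/mol when free energy (low modes after Grimme, 1 atm) takes the place of electronic energy at B3LYP-D3(BJ)/def2-SVP in the gas phase. Last comes the standard state, where the harmonic treatment has a barrier that comes to 15.4 kcal/mol above the complex of the two partners, in free energy (harmonic, 1 M) at ωB97M-V/def2-TZVP//B3LYP-D3(BJ)/def2-SVP in the gas phase. The low-mode treatment has a barrier that comes to 14.1 kcal/mol above the complex of the two partners, in free energy (low modes after Grimme, 1 M) at ωB97M-V/def2-TZVP//B3LYP-D3(BJ)/def2-SVP in the gas phase.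

Next question: what happens when the structures stay and the level changes? Keeping the structures of the saddle point and of the minima on both sides as B3LYP-D3(BJ)/def2-SVP gave them, the barrier in electronic energy above the complex of the two partners in the gas phase is 6.5 kcal/mol at B3LYP-D3(BJ)/def2-SVP, 7.5 kcal/mol at PBE0-D3(BJ)/def2-TZVP, 11.3 kcal/mol at ωB97X-D/def2-SVP, 11.9 kcal/mol at ωB97X-D/def2-TZVP and 12.1 kcal/mol at ωB97M-V/def2-TZVP. Step by step from the level of the geometry, going from B3LYP-D3(BJ)/def2-SVP to PBE0-D3(BJ)/def2-TZVP//B3LYP-D3(BJ)/def2-SVP, in electronic energy in the gas phase, moves the barrier, counted from the complex of the two partners, by 1.0 kcal/mol: the two values count as about the same. On the same reckoning, going from B3LYP-D3(BJ)/def2-SVP to ωB97X-D/def2-SVP//B3LYP-D3(BJ)/def2-SVP, in electronic energy in the gas phase, raises the barrier, counted from the complex of the two partners, by 4.8 kcal/mol. Likewise, going from B3LYP-D3(BJ)/def2-SVP to ωB97X-D/def2-TZVP//B3LYP-D3(BJ)/def2-SVP, in electronic energy in the gas phase, raises the barrier, counted from the complex of the two partners, by 5.4 kcal/mol.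

Where does the step lead? The path ends on a -88.2 kcal/mol reaction energy between the minima at the two ends of the path, in electronic energy at B3LYP-D3(BJ)/def2-SVP in the gas phase. The calculation also has a -95.5 kcal/mol reaction energy between the minima at the two ends of the path, in electronic energy at ωB97M-V/def2-TZVP//B3LYP-D3(BJ)/def2-SVP in the gas phase. The blind forecast of -70.0 kcal/mol for the reaction energy in electronic energy between the minima at the two ends of the path at ωB97M-V/def2-TZVP//B3LYP-D3(BJ)/def2-SVP in the gas phase came out 25.5 kcal/mol too high.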